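The forecaster thought at once of a cycloaddition in which a four-carbon chain and a two-carbon unit close a six-membered ring. The drawn structures allow that reading without any further help. One reactant is `[CH2:6]=[CH:5]/[CH:2]=[CH:3]/OC(C)=O`, whose conjugated chain runs from C3 through C2 and C5 to C6, with an acetoxy group attached through oxygen to C3 and a plain methylene end at C6. The other is `N#C/[CH:4]=[CH:7]/C#N`, in which C4 and C7 each carry one cyano group. In the product `CC(=O)O[C@@H:3]1[CH:2]=[CH:5][CH2:6][C@@H:4](C#N)[C@@H:7]1C#N` two bonds are new, C6-C4 and C3-C7, and the only double bond left in the carbocycle lies between C5 and C2. For the naming used below, partner A is `[CH2:6]=[CH:5]/[CH:2]=[CH:3]/OC(C)=O`, which bears C2, C3, C5 and C6, and partner B is `N#C/[CH:4]=[CH:7]/C#N`, which bears C4 and C7.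

The forecaster reasoned that the oxygen substituent would feed electron density into the chain and that the two cyano groups would draw it out of the two-carbon unit. It reasoned that such a pairing should bring the barrier beneath that of the unsubstituted parent reaction. Against this the forecaster argued that an open-chain reactant would have to pay for reaching its reactive shape and for giving up two conjugated double bonds. The barrier was expected to reflect both effects.

On geometry, the forecaster assumed that the unlike ends of the chain should make the two new bonds unequal at the saddle point. It reasoned that the closer contact would lie at the oxygen-bearing carbon, so that C3-C7 should be the shorter and C6-C4 the longer of the two. The forecaster judged that both contacts would still be stretched beyond ordinary single bonds and that ring formation would release energy, so that the saddle point should come early.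

Turning to the computed path, the path runs in one stage, and the reacting atoms form a ring of six at the saddle point, which is characterised by a single imaginary frequency of 456i cm-1. The optimised saddle-point structure has a C6-C4 distance of 2.18 Å at the transition state. For this contact at the methylene end, the forecast of 2.40 Å for C6-C4 is 0.22 Å longer than the calculated value. At the oxygen-bearing end the same structure shows a C3-C7 distance of 2.32 Å. The forecast of 2.12 Å for C3-C7 is 0.20 Å shorter than the calculated value. Set side by side, C3-C7 at the transition state, 2.32 Å, is longer than C6-C4, 2.18 Å. The path ends with a C6-C4 distance of 1.55 Å at the product end of the path and a C3-C7 distance of 1.57 Å.

Distances alone do not say how much bonding has developed, and a convention is needed for that question: by bond order is meant the Wiberg bond order in the IAO basis, by charge the IAO charge, at B3LYP-D3(BJ)/def2-SVP. On that measure, C6-C4 has made 40% of its change in bond order at the transition state, and C3-C7 has made 31% of its change in bond order. The imaginary mode can be divided between the same two contacts: C6-C4 makes up 61% of the stretching of the two forming bonds in the imaginary mode. The bonds of the original pi systems have also shifted, with a C6-C5 bond order of 1.46 at the transition state, a C2-C3 bond order of 1.43 and a C5-C2 bond order of 1.41. An overall index of the six changes is available in a synchronicity of 0.87 at the transition state. As for electron flow between the two molecules, partner A has given up 0.22 e of charge at the transition state. Across the two new bonds, on average the two forming bonds stand at 36% of their change in bond order at the transition state. Concerning the position of the saddle point along the path, the blind forecast that the transition state would be early holds: this is an early transition state.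

The energies remain, and their convention must be fixed beforehand: barriers are counted from the separated molecules; unless something else is named they are given in electronic energy, in the gas phase, at ωB97M-V/def2-TZVP//B3LYP-D3(BJ)/def2-SVP. The thermochemistry of ring closure appears as a reaction energy in electronic energy between the separate, relaxed molecules of the two sides at ωB97M-V/def2-TZVP//B3LYP-D3(BJ)/def2-SVP in the gas phase that comes to -48.1 kcal/mol. The climb to the saddle point comes out as a barrier of 13.9 kcal/mol in electronic energy above the separated molecules at ωB97M-V/def2-TZVP//B3LYP-D3(BJ)/def2-SVP in the gas phase. Against that figure, the blind forecast of 16.0 kcal/mol for the barrier in electronic energy above the separated molecules at ωB97M-V/def2-TZVP//B3LYP-D3(BJ)/def2-SVP in the gas phase lies 2.1 kcal/mol over the calculated value.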